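Let me read the two molecules before anything else. `C/[N:7]=[N+:5](\C)[N-:1]C(=O)C(F)(F)F` is a chain of three nitrogens. N7 at one end carries a methyl group and a double bond to N5. N5 in the middle carries a methyl group and the formal plus charge. N1 at the other end carries the formal minus charge and a trifluoroacetyl group, whose carbonyl carbon is bonded straight to N1. The partner is `[CH:3]#[C:8]c1cccs1`. Its triple bond joins C8, which bears the thiophene ring, to C3, which bears a hydrogen.

So the reacting ends are fixed: N7 and N1 on one side, C3 and C8 on the other. Two new bonds must form, one at each end of the nitrogen chain. That closes a ring of five atoms, with the three nitrogens in a row and the two alkyne carbons completing it. The pairing is the one open choice. Path 1 joins N7 to C3 and N1 to C8: `C/[N:7]=[N+:5](\C)[N-:1]C(=O)C(F)(F)F.c1csc([C:8]#[CH:3])c1>>C[N:7]1[N:5](C)[N:1](C(=O)C(F)(F)F)[C:8](c2cccs2)=[CH:3]1`. Path 2 joins N7 to C8 and N1 to C3: `C/[N:7]=[N+:5](\C)[N-:1]C(=O)C(F)(F)F.c1csc([C:8]#[CH:3])c1>>C[N:7]1[N:5](C)[N:1](C(=O)C(F)(F)F)[CH:3]=[C:8]1c1cccs1`. Both paths share the remaining changes I can draw: N7-N5 drops to a single bond and C3-C8 drops to a double bond. The two product rings differ in one thing. Path 1 puts the thiophene-bearing carbon next to the acylated N1 and the hydrogen-bearing carbon next to the methylated N7. Path 2 puts them the other way round.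

What would someone expect from the drawings alone? The forecaster reasoned that the trifluoroacetyl group would pull the negative charge of N1 into its carbonyl. It reasoned that N1 would then be a poor donor and that N7 would lead the attack. The forecaster thought that the thiophene ring would polarise the triple bond and leave C3 the electrophilic carbon. It thought that C8 would be better placed to bond to the electron-poor N1. The forecaster reasoned that N7 with C3 and N1 with C8 would be the orbital-favoured pairing. It judged that path 2 would gain some relief from moving the ring away from the trifluoroacetyl group. The forecaster expected that the electronic preference would outweigh that relief and give path 1 the lower barrier.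

Now the energies. What follows is electronic energy at ωB97M-V/def2-TZVP on geometries from B3LYP-D3(BJ)/def2-SVP in the gas phase wherever nothing else is named, with each barrier counted from the separated molecules. The blind forecast that path 1 would have the lower barrier does not hold: the barrier in electronic energy above the separated molecules at ωB97M-V/def2-TZVP//B3LYP-D3(BJ)/def2-SVP in the gas phase on path 2, 12.1 kcal/mol, and that on path 1, 13.1 kcal/mol, are about the same.

How wide is the gap? The barrier in electronic energy above the separated molecules at ωB97M-V/def2-TZVP//B3LYP-D3(BJ)/def2-SVP in the gas phase of path 1 and that of path 2 lie 1.0 kcal/mol apart, which counts as about the same. Path 2 and path 1 lie too close to name a winner.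

I move on to the saddle points themselves. Each has five reacting atoms in its ring: N7, N5, N1, C3 and C8. I fix the measure of bond change here: the bond orders are of Wiberg's kind, in the IAO basis, at B3LYP-D3(BJ)/def2-SVP.

I take path 1 now. N7-C3 has covered 36% of the way to its product bond order at the transition state of path 1. N1-C8 has covered 21% of the way to its product bond order. The two forming bonds have made 28% of their change in bond order on average.

Path 2 next. N7-C8 has covered 26% of the way to its product bond order at the transition state of path 2. N1-C3 has covered 35% of the way to its product bond order. The two forming bonds have made 30% of their change in bond order on average.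

I set the two saddle points side by side. The mean share of their change in bond order that the two forming bonds have made at the transition state of path 2, 30%, and that at the transition state of path 1, 28%, are about the same. The transition state is early in both paths.

What about the balance between the two new bonds in each ring? The synchronicity at the transition state of path 2, 0.85, is larger than that at the transition state of path 1, 0.74.

The products come next, the two rings I drew at the fork. The reaction energy in electronic energy between the separate, relaxed molecules of the two sides at ωB97M-V/def2-TZVP//B3LYP-D3(BJ)/def2-SVP in the gas phase on path 1, -60.4 kcal/mol, is higher than that on path 2, -64.0 kcal/mol.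

One last check on the two barriers. The barrier in electronic energy above the separated molecules at B3LYP-D3(BJ)/def2-SVP in the gas phase on path 2, 5.3 kcal/mol, and that on path 1, 5.0 kcal/mol, are about the same.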